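`C[C:7](C)=[N+:8]=[N-:5].O=[N+]([O-])c1cccc(C[C:2]#[CH:6])c1`

Notes to self, start with the drawing. C7 carries two methyl groups and is the carbon end of the diazo unit C7, N8, N5, with N5 as the open nitrogen end. On the alkyne, C6 carries only a hydrogen. C2 carries a methylene that links to a benzene ring with a nitro group in the meta position.

The step as drawn: `C[C:7](C)=[N+:8]=[N-:5].O=[N+]([O-])c1cccc(C[C:2]#[CH:6])c1>>C[C:7]1(C)[N:8]=[N:5][CH:6]=[C:2]1Cc1cccc([N+](=O)[O-])c1`.

The step drawn here, read from left to right, is a 1,3-dipolar cycloaddition of a diazo compound to an alkyne.

C7-C2 and N5-C6 form, and the ring drawn in the product has five atoms: C7, N8, N5, C6 and C2. C2-C6 drops to a double bond and C7-N8 drops to a single bond.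

The forecaster reasoned that the dialkyl diazo compound would be a reactive dipole with a high-lying occupied orbital on carbon. It reasoned that the alkyne would be almost unactivated behind its methylene. The forecaster judged that bonding C7 to the internal C2 would be the less favourable orientation. It expected this pairing to carry a penalty on the barrier. For the reaction energy, the forecaster reasoned that trading two pi bonds for two sigma bonds would run downhill. It expected the quaternary C7 to trim that release.

How high is the saddle point? First the convention: the level is ωB97M-V/def2-TZVP//B3LYP-D3(BJ)/def2-SVP in the gas phase, the energies are given in electronic energy and a barrier is counted from the separated molecules, unless something else is named. The transition state, with its ring of five reacting atoms, has a 12.7 kcal/mol barrier at ωB97M-V/def2-TZVP//B3LYP-D3(BJ)/def2-SVP in the gas phase, in electronic energy, above the separated molecules.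

The blind forecast of 17.0 kcal/mol for the barrier in electronic energy above the separated molecules at ωB97M-V/def2-TZVP//B3LYP-D3(BJ)/def2-SVP in the gas phase turned out 4.3 kcal/mol too high.

That is one number for this saddle point, and the kind of energy can be swapped. Zero-point energy comes first, and the calculation has a 13.9 kcal/mol barrier at ωB97M-V/def2-TZVP//B3LYP-D3(BJ)/def2-SVP in the gas phase, in electronic energy with zero-point energy, above the separated molecules. Next comes a 13.3 kcal/mol barrier at ωB97M-V/def2-TZVP//B3LYP-D3(BJ)/def2-SVP in the gas phase, in enthalpy, above the separated molecules.

The free energy of activation is the gap in free energy between the transition state and the starting state, at a chosen temperature and standard state.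

The first value of that kind is a 26.7 kcal/mol barrier at ωB97M-V/def2-TZVP//B3LYP-D3(BJ)/def2-SVP in the gas phase, in free energy (harmonic, 1 atm), above the separated molecules. Switching the standard state gives a 24.8 kcal/mol barrier at ωB97M-V/def2-TZVP//B3LYP-D3(BJ)/def2-SVP in the gas phase, in free energy (harmonic, 1 M), above the separated molecules. The treatment of low modes brings a 27.7 kcal/mol barrier at ωB97M-V/def2-TZVP//B3LYP-D3(BJ)/def2-SVP in the gas phase, in free energy (low modes after Grimme, 1 atm), above the separated molecules. With both changes in place, the step shows a 25.8 kcal/mol barrier at ωB97M-V/def2-TZVP//B3LYP-D3(BJ)/def2-SVP in the gas phase, in free energy (low modes after Grimme, 1 M), above the separated molecules.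

The count can start from a second zero. How far apart do the two zeros lie? Counted from the complex of the two partners the barrier in electronic energy at B3LYP-D3(BJ)/def2-SVP in the gas phase is 9.0 kcal/mol higher than counted from the separated molecules. The depth of the complex is no sharp number here: in a double-zeta basis close partners borrow each other's basis functions, and that lowers both the complex and the transition state by a few kcal/mol against the separated molecules.

Now the main numbers again, with the complex as the zero. The climb from that minimum comes out as a 19.2 kcal/mol barrier at ωB97M-V/def2-TZVP//B3LYP-D3(BJ)/def2-SVP in the gas phase, in electronic energy, above the complex of the two partners. The same zero gives a 20.8 kcal/mol barrier at ωB97M-V/def2-TZVP//B3LYP-D3(BJ)/def2-SVP in the gas phase, in free energy (harmonic, 1 M), above the complex of the two partners.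

Last, where the step leads. The path has a reaction energy of -54.0 kcal/mol at ωB97M-V/def2-TZVP//B3LYP-D3(BJ)/def2-SVP in the gas phase, in electronic energy, between the minima at the two ends of the path. The two sides show a reaction energy of -60.5 kcal/mol at ωB97M-V/def2-TZVP//B3LYP-D3(BJ)/def2-SVP in the gas phase, in electronic energy, between the separate, relaxed molecules of the two sides.

On the reaction energy, the blind forecast of -44.0 kcal/mol for the reaction energy in electronic energy between the separate, relaxed molecules of the two sides at ωB97M-V/def2-TZVP//B3LYP-D3(BJ)/def2-SVP in the gas phase turned out 16.5 kcal/mol too high.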